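What sits on the reacting atoms of `O[CH:1]=[O:4].C/[CH:7]=[C:5](/C)N>>C[C@H:7]1[O:4][C@@H:1](O)[C@@:5]1(C)N`? On C1 of formic acid you find a hydroxyl group and a hydrogen, with O4 double-bonded to it; on C5 of the enamine, an amino group and a methyl group; on C7, a methyl group and a hydrogen. The steps classed with this one are steps that start from two molecules, taken from a public data set and computed anew; they share one pattern of bonds with it: a carbon-carbon bond forms, a carbon-oxygen bond forms, a carbon-carbon double bond becomes a single bond and a carbon-oxygen double bond becomes a single bond. Membership goes by the changing bonds and by which of them share an atom, not by what else the molecules bear; the largest member has 10 non-hydrogen atoms.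

Now read the step off the drawing. What does each molecule bring? Formic acid brings its carbon-oxygen double bond, C1-O4, and the enamine brings its carbon-carbon double bond, C5-C7. Which way round do they join? Two bonds form: C5-C1 joins the formic acid carbon to the carbon with the amino group, and C7-O4 joins the carbonyl oxygen to the carbon with the hydrogen. C1-O4 drops to a single bond, and C5-C7 drops to a single bond.

What is new in the product? It is an oxetane, a ring of four atoms. C1 now bears two oxygens, O4 and its hydroxyl group, and C5 now bears four non-hydrogen neighbours. The drawing marks three stereocentres, at C1, C5 and C7.

On geometries from B3LYP-D3(BJ)/def2-SVP throughout: electronic energies in the gas phase, with barriers from the separated molecules. From M06-2X/def2-TZVP to ωB97M-V/def2-TZVP this step's barrier goes from 62.6 kcal/mol to 60.9 kcal/mol: by -1.7 kcal/mol. Its class, 193 steps computed alike, has a median of -1.5 kcal/mol for that change, with eight of ten from -2.3 kcal/mol to -0.9 kcal/mol: this step lies inside that span. With the median of the class added, the barrier at M06-2X/def2-TZVP met the one at ωB97M-V/def2-TZVP within 0.8 kcal/mol in eight of ten or more of the counted steps; the same sum and allowance serve for a next step computed alike. With nothing added this step's barriers at M06-2X/def2-TZVP and at ωB97M-V/def2-TZVP lie 1.7 kcal/mol apart; with the median added the sum reads 61.1 kcal/mol and misses by 0.2 kcal/mol: within the allowance. The 193 steps counted include this step.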